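`C[C:7]1=[CH:1][CH:8]=[CH:2]C1.C[CH:3]=[O:5]>>C[C@@:7]12C[C@@H:2]([CH:8]=[CH:1]1)[O:5][C@H:3]2C`

`N#C[C:7]1=[CH:1][CH:8]=[CH:2]C1.C[CH:3]=[O:5]>>C[C@@H:3]1[C@@:7]2(C#N)C[C@H:2]([CH:8]=[CH:1]2)[O:5]1`

As drawn, from left to right, either reaction is a hetero-Diels-Alder reaction of a diene with a heterodienophile.

In the methyl member and the cyano member alike, the heterodienophile is acetaldehyde, whose carbonyl carbon C3 carries a methyl group and whose carbonyl oxygen is O5. The diene in each is a cyclopentadiene ring, made up of C7, C1, C8, C2 and one unlabelled methylene carbon that joins C2 to C7. Its two double bonds are C7-C1 and C8-C2, linked by the single bond C1-C8, and its diene termini are C7 and C2. Two bonds form in both reactions: C7-C3 and C2-O5. No bond breaks as drawn. C3-O5 drops to a single bond, as do C7-C1 and C8-C2, and C1-C8 rises to a double bond. The one group that is changed sits directly on C7, an atom that gains a bond: a methyl group in the methyl member, a cyano group in the cyano member. Each product is a bicyclic ether. In it, C7, C3, O5, C2, C8 and C1 form a ring of six atoms, and the methylene carbon bridges C7 and C2. The changed group stays on C7, now a carbon with four carbon neighbours.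

All barriers here are electronic energies in the gas phase; gaps of 1.0 kcal/mol or less are left uncalled; the two barriers have one kind of zero: the separated molecules; no structure is optimised anew for either level: the geometries are those of B3LYP-D3(BJ)/def2-SVP.

The methyl member comes to a barrier of 17.9 kcal/mol at B3LYP-D3(BJ)/def2-SVP, the cyano member to one of 19.0 kcal/mol: the methyl member has the lower one, by 1.1 kcal/mol.

At ωB97M-V/def2-TZVP, the methyl member has a barrier of 21.3 kcal/mol and the cyano member one of 21.5 kcal/mol; at 0.2 kcal/mol apart the two are too close to call.

With the change of level the methyl member's barrier moves by +3.4 kcal/mol and the cyano member's by +2.5 kcal/mol: the gap (the cyano member's barrier less the methyl member's) goes from +1.1 kcal/mol to +0.2 kcal/mol and so moves by 0.9 kcal/mol.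

For the 509 pairs counted in this class, which 516 reactions make up, a gap moves by 0.5 kcal/mol in the median where a barrier moves by 5.1 kcal/mol (sizes alone), and by 0.9 kcal/mol or less in eight pairs of ten; where the gap is called at B3LYP-D3(BJ)/def2-SVP, in 357 pairs, the order holds at ωB97M-V/def2-TZVP in 331, turns in 1 and is too close to call in 25; the count holds this pair too.

Turning to a further pair of the class, the gap at ωB97M-V/def2-TZVP is usually found within 0.9 kcal/mol of the gap at B3LYP-D3(BJ)/def2-SVP; a barrier by itself moves by 5.1 kcal/mol in the median, at least twice as far as a gap (0.5 kcal/mol); what is counted is how the change of level carries through a pair, not the error of either level.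

Here the gap moves by 0.9 kcal/mol and so lies within the 0.9 kcal/mol that eight of ten keep; the pair's order, called at B3LYP-D3(BJ)/def2-SVP, comes too close to call at ωB97M-V/def2-TZVP.

How often such an estimate holds was counted on some computed cases of the class; for further cases it may hold less often.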